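Before you look at anything that divides these two paths, look at what they share. Both begin from the same pair of molecules, the azide `C[N:4]=[N+:3]=[N-:5]` and the alkene `CC[C:2](C)=[CH2:7]`. In the azide, N4 carries the methyl group, N3 sits in the middle of the chain, and N5 is the terminal nitrogen. In the alkene, C2 carries a methyl and an ethyl group, and C7 is the methylene end. On either path two bonds form, each joining an end of the nitrogen chain to a carbon of the alkene. On either path C2-C7 drops to a single bond, and N4-N3 drops to a single bond. The product in each case holds a ring of five atoms: three nitrogens and two carbons. At the transition state, too, the reacting atoms form a ring of five atoms.

So where is the fork? It lies in which nitrogen meets which carbon. On the substituted carbon at terminal nitrogen path, the new bonds are N5-C2 and N4-C7: `C[N:4]=[N+:3]=[N-:5].CC[C:2](C)=[CH2:7]>>CC[C@:2]1(C)[N:5]=[N:3][N:4](C)[CH2:7]1`. This gives `CC[C@@:2]1(C)[CH2:7][N:4](C)[N:3]=[N:5]1`. On the substituted carbon at substituted nitrogen path, the new bonds are N4-C2 and N5-C7: `C[N:4]=[N+:3]=[N-:5].CC[C:2](C)=[CH2:7]>>CC[C@:2]1(C)[N:4](C)[N:3]=[N:5][CH2:7]1`. This gives `CC[C@@:2]1(C)[CH2:7][N:5]=[N:3][N:4]1C`. Trace each ring yourself. Going round from C2, you meet N5, N3, N4 and C7 in one product, and N4, N3, N5 and C7 in the other. In each ring the double bond lies between N3 and N5, and the groups on N4 and C2 stay where they were. You have read all of this off the drawings, with no energy in hand.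

Three questions are now open for you. How far has each new bond come at each transition state? How high is each barrier? And what sets the two transition states apart?

You need a yardstick for the bonds, and here it is: the bond orders are of Wiberg's kind, in the IAO basis, at B3LYP-D3(BJ)/def2-SVP. Start with the substituted carbon at terminal nitrogen path. Where do its two new bonds stand at the saddle point? N4-C7 has made 33% of its change in bond order at the transition state of the substituted carbon at terminal nitrogen path, and N5-C2 has made 34% of its change in bond order. Now turn to the rival path. Where do N4-C2 and N5-C7 stand at its saddle point? N4-C2 has made 30% of its change in bond order at the transition state of the substituted carbon at substituted nitrogen path, and N5-C7 has made 38% of its change in bond order.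

You have both saddle points in hand, and the next question is their height. Take the convention along with you: energies are given in electronic energy at ωB97M-V/def2-TZVP//B3LYP-D3(BJ)/def2-SVP in the gas phase, unless something else is named, and a barrier is counted from the separated molecules. With the two paths next to each other, the barrier in electronic energy above the separated molecules at ωB97M-V/def2-TZVP//B3LYP-D3(BJ)/def2-SVP in the gas phase on the substituted carbon at terminal nitrogen path, 21.8 kcal/mol, and that on the substituted carbon at substituted nitrogen path, 20.9 kcal/mol, are about the same. What is the gap between them? The barrier in electronic energy above the separated molecules at ωB97M-V/def2-TZVP//B3LYP-D3(BJ)/def2-SVP in the gas phase of the substituted carbon at substituted nitrogen path and that of the substituted carbon at terminal nitrogen path lie 0.9 kcal/mol apart, which counts as about the same. And the verdict on the pair? The substituted carbon at substituted nitrogen path and the substituted carbon at terminal nitrogen path lie too close to name a winner.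

Now the third question, one point at a time. Where do the saddle points stand on the way from the starting molecules to the rings? The transition state is early in both paths. How far have the forming bonds come as a pair? The mean share of their change in bond order that the two forming bonds have made at the transition state of the substituted carbon at terminal nitrogen path, 34%, and that at the transition state of the substituted carbon at substituted nitrogen path, 34%, are about the same. How evenly do the two new bonds move on each path? The synchronicity at the transition state of the substituted carbon at terminal nitrogen path, 0.99, is larger than that at the transition state of the substituted carbon at substituted nitrogen path, 0.89. What about the two rings you traced? The reaction energy in electronic energy between the separate, relaxed molecules of the two sides at ωB97M-V/def2-TZVP//B3LYP-D3(BJ)/def2-SVP in the gas phase on the substituted carbon at substituted nitrogen path, -31.3 kcal/mol, is higher than that on the substituted carbon at terminal nitrogen path, -32.8 kcal/mol.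

You can set one further pair of barriers beside all this. The substituted carbon at terminal nitrogen path has a barrier of 15.6 kcal/mol in electronic energy above the separated molecules at B3LYP-D3(BJ)/def2-SVP in the gas phase on the substituted carbon at terminal nitrogen path. The substituted carbon at substituted nitrogen path has a barrier of 14.6 kcal/mol in electronic energy above the separated molecules at B3LYP-D3(BJ)/def2-SVP in the gas phase on the substituted carbon at substituted nitrogen path.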